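`COC(=O)[N-:4]/[N+:5](C)=[N:3]/C.COC[C:8]#[CH:9]>>COC[C:8]1=[CH:9][N:4](C(=O)OC)[N:5](C)[N:3]1C`

`COC(=O)[N-:4]/[N+:5](C)=[N:3]/C.C1CC1[C:8]#[CH:9]>>COC(=O)[N:4]1[N:5](C)[N:3](C)[C:8](C2CC2)=[CH:9]1`

As drawn, from left to right, either reaction is a 1,3-dipolar cycloaddition of an azimine to an alkyne.

Same in both: the azimine, a chain of three nitrogens. N3 carries a methyl group and is double-bonded to N5. N5 has a methyl group of its own and a formal positive charge. N4 has the formal negative charge and a methoxycarbonyl group, attached through the carbonyl carbon. The partner in each reaction is a terminal alkyne: C9 is the end carbon, with its hydrogen, and C8 is the inner one. Two bonds form, N3-C8 and N4-C9, tying the ends of the nitrogen chain to the two alkyne carbons. N3-N5 drops to a single bond, C8-C9 goes from triple to double, and the drawn product has no formal charges left on N4 and N5. Nothing breaks outright. The one thing changed is the group on C8, an atom that gains a bond. In the methoxymethyl member it is a methylene linked through oxygen to a methyl group; in the cyclopropyl member it is a three-membered carbon ring, attached through one ring carbon. Each product is a five-membered ring of N3, N5, N4, C9 and C8, with a double bond between C8 and C9.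

Every barrier below is an electronic energy in the gas phase; the energies at both levels rest on the geometries optimised at B3LYP-D3(BJ)/def2-SVP; the zero of both barriers is the separated molecules; no lower barrier is named where the two lie within 1.0 kcal/mol.

At B3LYP/def2-SVP the barrier is 14.3 kcal/mol for the methoxymethyl member and 16.7 kcal/mol for the cyclopropyl member: the methoxymethyl member has the lower barrier, by 2.4 kcal/mol.

At B3LYP-D3(BJ)/def2-SVP, the methoxymethyl member has a barrier of 5.7 kcal/mol and the cyclopropyl member one of 7.7 kcal/mol, a gap of 2.0 kcal/mol with the methoxymethyl member as the lower.

The methoxymethyl member's barrier moves by -8.6 kcal/mol from B3LYP/def2-SVP to B3LYP-D3(BJ)/def2-SVP, the cyclopropyl member's by -9.0 kcal/mol; the cyclopropyl member's barrier less the methoxymethyl member's makes a gap of +2.4 kcal/mol before the change and of +2.0 kcal/mol after, a move of 0.4 kcal/mol.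

With 354 pairs of 297 reactions of this class counted, 8.6 kcal/mol is the median size of a barrier's move and 0.4 kcal/mol that of a gap's; eight of ten gaps move by 0.8 kcal/mol or less; taken over the 214 pairs whose gap is called at B3LYP/def2-SVP: the same order at B3LYP-D3(BJ)/def2-SVP in 196, the other order in 2, too close to call in 16; the class's count takes in this pair too.

Where a further pair of the class comes in, the gap at B3LYP-D3(BJ)/def2-SVP is usually found within 0.8 kcal/mol of the gap at B3LYP/def2-SVP; against a gap's 0.4 kcal/mol, a barrier's own median move is 8.6 kcal/mol: twice as much or more; how true either level is lies outside these numbers.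

Worked on this pair: a move of 0.4 kcal/mol, within the allowance of 0.8 kcal/mol; the methoxymethyl member has the lower barrier at B3LYP/def2-SVP and at B3LYP-D3(BJ)/def2-SVP alike: the order holds.

How often such an estimate holds was counted on some computed cases of the class; for further cases it may hold less often.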